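What did the forecaster think on seeing `CN[C:3](=[O:2])[CH2:4]O` beside `CN[C-:3]=[O+:2][CH2:4]O`? The forecaster pictured a shift of the hydroxymethyl group in which C4 would bridge C3 and O2. The drawn structures give the frame for that. In the reactant C4 is bonded to C3. In the product it is bonded to O2. O2-C4 forms and C3-C4 breaks, and the three reacting atoms make a ring of three at the saddle point. The product is drawn with a formal negative charge on C3 and a formal positive charge on O2.

How did the forecaster weigh the two sides? The forecaster reasoned that the amide would be stabilised by delocalisation of the nitrogen lone pair into the carbonyl group. It reasoned that the product would give this up, that it would exchange a strong bond for a weaker one, and that it would carry separated charge. The product was therefore expected to sit high above the reactant.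

What did that imply for the place of the transition state? The forecaster argued that a primary carbon bearing a hydroxyl group should offer little help to a bridging carbon, which is probably mistaken, since a lone pair on the hydroxyl oxygen can stabilise such a carbon. The forecaster thought that the amino group on C3 would help the product side alone. From this it expected a late transition state, with the migrating carbon nearly handed over.

What followed for the two lengths? In such a picture the breaking bond should be stretched long, and the forming bond should be somewhat the shorter of the two.

And for the barrier? The forecaster reasoned that the barrier should stand only a little above the energy of the product, since, on its probably mistaken view of the hydroxyl group, nothing on the migrating group would lower the cost of bridging.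

Whose numbers come next?

The saddle point and the energies at ωB97X-D3/def2-TZVP are those of the data set of Grambow, Pattanaik and Green: electronic energies in the gas phase, each side as the set optimised it. The set checked that the motion of the imaginary mode fits the bonds that change and reports no path followed down from the saddle point. Bond orders (Wiberg, IAO basis) and IAO charges are ours, at B3LYP-D3(BJ)/def2-SVP on the set's geometries, as is any energy named at that level.

What does the three-membered ring look like at the saddle point? The calculation gives O2-C4 at 1.88 Å and C3-C4 at 1.95 Å at the transition state. For reference, it gives C3-C4 at 1.53 Å in the reactant, and it gives O2-C4 at 1.43 Å in the product. The mode that belongs to the saddle point has a single imaginary frequency of 774i cm-1.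

How much bonding is there in the ring? The calculation gives a bond order of 0.35 for O2-C4 at the transition state and a bond order of 0.44 for C3-C4. The third side of the ring has a bond order of 1.44 for C3-O2. As shares of the change: O2-C4 stands at 34% of its change in bond order, and C3-C4 stands at 54% of its change in bond order. On average the two forming and breaking bonds stand at 44% of their change in bond order. The calculation also gives a synchronicity of 0.77 at the transition state.

Where does the charge sit? On the carbonyl carbon the calculation gives 0.40 e on C3 in the reactant and 0.04 e on C3 at the transition state. On the migrating carbon it gives -0.09 e on C4 in the reactant and 0.11 e on C4 at the transition state. On the oxygen it gives -0.51 e on O2 in the reactant and -0.47 e on O2 at the transition state.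

How high is the saddle point? The calculation gives a barrier above the reactant that comes to 98.3 kcal/mol. For the two sides it gives a reaction energy that comes to 45.2 kcal/mol. For the way back it gives a 53.1 kcal/mol reverse barrier above the product. At this level the saddle point lies further above the product than the forecaster expected.

Is there a second value for the climb? The calculation gives a barrier above the reactant at B3LYP-D3(BJ)/def2-SVP//ωB97X-D3/def2-TZVP that comes to 96.6 kcal/mol.

What became of each item of the forecast? On the forming bond: the blind forecast of 1.85 Å for O2-C4 at the transition state is 0.03 Å shorter than the calculated value and counts as a hit. On the breaking bond: the forecast of 1.98 Å for C3-C4 is 0.03 Å longer than the calculated value and counts as a hit. On the place of the saddle point: the blind forecast that the transition state would be late does not hold: the saddle point is central. On the height: the blind forecast of 75.0 kcal/mol for the barrier lies 23.3 kcal/mol under the calculated value.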